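`Fc1ccc([C:4]#[N+:7][O-:2])cc1.CC[C:9]#[CH:3]>>CC[c:9]1[o:2][n:7][c:4](-c2ccc(F)cc2)[cH:3]1`

`Fc1ccc([C:4]#[N+:7][O-:2])cc1.FC(F)(F)[C:9]#[CH:3]>>Fc1ccc(-[c:4]2[n:7][o:2][c:9](C(F)(F)F)[cH:3]2)cc1`

One class holds both reactions shown: taken from left to right as drawn, either one is a 1,3-dipolar cycloaddition of a nitrile oxide to an alkyne.

One group is swapped between the two reactions: the ethyl member has an ethyl group on C9 where the trifluoromethyl member has a trifluoromethyl group. The rest of the drawing is common to both, so one description serves. On the left-hand side of each member stand two separate molecules. One is the nitrile oxide, with a fluorophenyl ring on C4, a triple bond from C4 to N7, and O2 bonded to N7; N7 carries a formal plus charge and O2 a formal minus charge. The other is the alkyne, with a triple bond from C9 to C3 and a hydrogen on C3. On the right-hand side stands one molecule, built around a five-membered ring of O2, N7, C4, C3 and C9. That ring has two bonds that the left-hand side lacks: C4-C3 and O2-C9. Gone are the two triple bonds, C4-N7 and C3-C9; each pair of atoms stays joined, now by a bond of the ring. The formal charges on N7 and O2 are gone as well. The changed group sits directly on C9 on both sides: on an alkyne carbon on the left-hand side, and on the ring carbon bonded to O2 and C3 on the right-hand side. In each member it is therefore attached to an atom whose bonds change.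

The same structures, those optimised at B3LYP-D3(BJ)/def2-SVP, are used at both levels; a difference of 1.0 kcal/mol or less is too close to call; above that, the lower reaction energy is the more negative or less positive one; only the level changes; the reaction energies stay electronic and in the gas phase; one definition serves both members: right-hand side less left-hand side, taken between the separate, relaxed molecules of the two sides.

The ethyl member has a reaction energy of -76.6 kcal/mol at B3LYP/def2-SVP, the trifluoromethyl member one of -77.9 kcal/mol; the difference comes to 1.3 kcal/mol, and the lower value belongs to the trifluoromethyl member.

For the reaction energy at B3LYP-D3(BJ)/def2-SVP the calculation returns -82.6 kcal/mol for the ethyl member and -83.4 kcal/mol for the trifluoromethyl member: a difference of 0.8 kcal/mol, too close to call.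

Run the trifluoromethyl member's reaction forwards and the ethyl member's backwards, on paper: the energy of that exchange is the trifluoromethyl member's reaction energy less the ethyl member's.

On going from B3LYP/def2-SVP to B3LYP-D3(BJ)/def2-SVP the reaction energy of the ethyl member shifts by -6.0 kcal/mol, the one of the trifluoromethyl member by -5.5 kcal/mol; the difference was -1.3 kcal/mol and becomes -0.8 kcal/mol: a change of 0.5 kcal/mol.

Within the class (245 counted pairs from 172 reactions), this change of level shifts a reaction energy by 6.4 kcal/mol and the difference within a pair by 0.4 kcal/mol, median sizes; in eight pairs out of ten the difference changes by at most 0.9 kcal/mol; 162 pairs can be ranked at B3LYP/def2-SVP, and at B3LYP-D3(BJ)/def2-SVP the ranking is unchanged in 144, reversed in none and lost, as too close, in 18; this pair was itself counted for the class.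

If a further pair from the class is to be judged, no correction is applied: the difference at B3LYP/def2-SVP is taken over at B3LYP-D3(BJ)/def2-SVP, and eight times out of ten that misses by 0.9 kcal/mol or less; of the 162 ranked pairs the ranking survives in 144; a difference changes by 0.4 kcal/mol in the median, a reaction energy on its own shifts by 6.4 kcal/mol: at least twice as much; whether either level is right in itself, these counts do not say.

For this pair the rule is off by 0.5 kcal/mol, a miss within the 0.9 kcal/mol that covers eight pairs in ten; and a ranking is possible at B3LYP/def2-SVP (the trifluoromethyl member lower) but not at B3LYP-D3(BJ)/def2-SVP.

How often such an estimate holds was counted on some computed cases of the class; for further cases it may hold less often.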